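Which bonds change in the step `CC[C:3]#[N+:4][CH2-:8].C1CO[CH:2]=[CH:9]C1>>CC[C:3]1=[N:4][CH2:8][C@@H:2]2OCCC[C@H:9]12`, and what barrier does the calculation give for it? In `[CH2-:8][N+:4]#[C:3]CC`, C3 carries an ethyl group and a triple bond to N4, which bears the formal positive charge, and N4 also holds C8, a methylene end with the formal negative charge. In `[CH:9]1=[CH:2]OCCC1`, a six-membered ring with one oxygen, a double bond joins C2 and C9; C2 bears the ring oxygen and one hydrogen, and C9 bears a ring methylene group and one hydrogen. As drawn, from left to right, this step is a 1,3-dipolar cycloaddition of a nitrile ylide to an alkene. C3-C9 forms, joining the ethyl-bearing carbon to the alkene carbon that has no oxygen on it. C8-C2 forms, joining the methylene end to the oxygen-bearing carbon. C9-C2 drops to a single bond. New in `CC[C:3]1=[N:4][CH2:8][C@@H:2]2OCCC[C@H:9]12` is a five-membered ring of C3, N4, C8, C2 and C9, fused to the six-membered ring along C9-C2. This new ring holds a carbon-nitrogen double bond where the ylide had the triple bond, and the formal charges are gone. Both barriers are electronic energies in the gas phase, counted from the separated molecules, on geometries from B3LYP-D3(BJ)/def2-SVP. This step's barrier reads 12.5 kcal/mol at M06-2X/def2-TZVP and 11.9 kcal/mol at ωB97M-V/def2-TZVP, a move by -0.6 kcal/mol. In its class 250 steps are computed alike, median move -0.2 kcal/mol; eight of ten moves range from -0.5 kcal/mol to +0.1 kcal/mol: this step lies under the lower end of that span. A small median move, -0.2 kcal/mol: the allowance is what to mind; for a next step computed alike expect the barrier at ωB97M-V/def2-TZVP within 0.3 kcal/mol of its barrier at M06-2X/def2-TZVP plus the class's median: of the steps counted, eight of ten or more bear that out. This step's own barriers, 12.5 kcal/mol at M06-2X/def2-TZVP and 11.9 kcal/mol at ωB97M-V/def2-TZVP, differ by 0.6 kcal/mol; counting the median in, the sum is 12.3 kcal/mol, the distance 0.4 kcal/mol: outside the allowance. This step is itself among the 250 steps counted.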